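The step under discussion is this one: `[Pd+:2]<-1([C@@H:4]([CH2:1]c2nc3ncccc3c(n2)N2CCCc3c2ccc(c3)F)C(OC)=O)<-[P:6](C)(C)CC[P:5]1(C)C>>[PdH+:2]<-1<-2(<-[CH:4](=[CH:1]1c1nc3ncccc3c(n1)N1c3c(cc(F)cc3)CCC1)C(OC)=O)<-[P:5](CC[P:6]2(C)C)(C)C`. From the fluorine on the benzene ring of a tetrahydroquinoline, the path runs through that ring's nitrogen to a pyridopyrimidine core, whose carbon between the pyrimidine nitrogens is bonded to C1; C1 is bonded to C4, which carries a methyl ester and is bonded to Pd2. In the starting complex Pd2 bears bis(dimethylphosphino)ethane. The system is a cation with one charge, treated without a counterion. At the start H1 and C1 are held by Pd2 in an agostic contact, which the drawing does not show. The change drawn is a beta-hydride elimination at cationic palladium. As drawn, Pd2-H1 forms, and C1-H1 breaks; C1 joins Pd2 as part of the bound alkene. A neural network potential named OrbMol v2 yielded the coordinates and energies. The bound alkene ends with its two groups on opposite sides of the double bond.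

The forecast had the structures, the kind of step and a remark on the starting form, and no number. The forecaster reasoned that the start lay already far along the path, with C1-H1 stretched against the cationic metal and Pd2 near H1, so that only a small rotation and further transfer of H1 within a compact ring remained. The electron-poor cationic centre pulled on the hydrogen, it judged, while the donating phosphorus atoms of the small chelate kept the metal rich enough to push electrons into the breaking carbon-hydrogen antibonding orbital, and both effects pointed to a low saddle. The ester on C4 seemed to strengthen the initial metal-carbon bond, and the final alkene, though conjugated with the ester and the electron-poor heteroaryl ring, looked a poor donor to a cation, hindered by the heteroaryl group and competing with P6 opposite the new hydride. The forecaster therefore placed the final form uphill of the agostic start, though only modestly, with conjugation and the retained side-on hold offsetting part of the cost. A mildly uphill step suggested a late saddle, with Pd2-H1 almost a full hydride bond and C1-H1 greatly stretched but still in contact.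

OrbMol v2 imitates ωB97M-V/def2-TZVPD; a small network trained at this level on like steps corrected its electronic energies. Zero-point energy is left out of the electronic energies, and a hydrogen moves in this step. Barriers start from the starting form, in gas-phase electronic energy, where nothing else is named. The step requires a climb of 5.7 kcal/mol in electronic energy to the saddle point and a free energy barrier of 4.2 kcal/mol at 298 K and one atmosphere (Grimme's treatment of low modes). The barrier rests on one initial conformer. The guess for the barrier in electronic energy, 6.0 kcal/mol, proved 0.3 kcal/mol too high. Counted from the start, the final form is 3.4 kcal/mol higher in electronic energy. For end minus start in electronic energy the guess came to 4.0 kcal/mol, 0.6 kcal/mol too high. The free energy of the step at 298 K comes to 2.3 kcal/mol. Thermal terms come from the uncorrected potential. In one direction, forward or back, the barrier lies near the method's error.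

C1-H1 is 1.19 Å in the starting form and 1.71 Å at the top of the barrier. The guess for C1-H1 at the transition state, 1.50 Å, ended up 0.21 Å too short. Pd2-H1 passes from 1.60 Å at the top of the barrier to 1.58 Å in the final form. The forecast of 1.60 Å for Pd2-H1 at the saddle met the computed value. Pd2-C1 is 2.32 Å in the starting form and 2.25 Å at the top of the barrier. At the top of the barrier Pd2-C4 measures 2.15 Å; it is 2.05 Å in the starting form and 2.25 Å in the final form. C4-C1 goes from 1.49 Å in the starting form to 1.41 Å at the top of the barrier and to 1.37 Å in the final form. In the starting form Pd2-P6 is 2.24 Å, at the top of the barrier 2.31 Å, in the final form 2.35 Å. At the top of the barrier Pd2-P5 reads 2.27 Å; it is 2.33 Å in the starting form and 2.23 Å in the final form. On Pd2, C4 lies opposite P5 at the start and the former H1 opposite P6 at the end; rearranged forms were not computed. Just this one step of the cycle was computed.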